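The bonds to be made and broken are those of `c1cc[n:5]cc1.Clc1ccc([C:3](=[O:9])[O:8][OH:7])cc1>>c1cc[n+:5]([O-:7])cc1.Clc1ccc([C:3]([OH:9])=[O:8])cc1`: N5-O7 and H7-O9 form, while O7-H7 and O7-O8 break.

The step drawn here, read from left to right, is an oxidation of a pyridine at nitrogen to its N-oxide by a peracid.

Pyridine, `c1cc[n:5]cc1`, is a six-membered ring of five carbons and one nitrogen. That nitrogen, N5, is uncharged and carries neither hydrogen nor substituent, and each of its two ring neighbours is a carbon bearing one hydrogen. The peracid, `Clc1ccc([C:3](=[O:9])[O:8][OH:7])cc1`, is built on a benzene ring with two groups para to each other: a chlorine atom and the peroxy acid group. In that group C3 is joined to the ring, holds O9 by a double bond and holds O8 by a single bond; O8 is joined to O7, and O7 bears H7.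

O7 is the atom at which the changes meet: it loses its links to O8 and to H7 and takes up N5 as its new neighbour. H7 is taken up by O9, the oxygen doubly bonded to C3 in the peracid. At C3, O8-C3 rises to a double bond and C3-O9 drops to a single bond. New in the product `[O-:7][n+:5]1ccccc1` is the N5-O7 bond: N5 now bears a formal positive charge, and O7, with N5 as its one neighbour, a formal negative charge. The other product, `[O:8]=[C:3]([OH:9])c1ccc(Cl)cc1`, is a carboxylic acid, with the former H7 now on O9.

In this class two molecules meet at the saddle point; its barriers here are measured from the separated molecules, at B3LYP-D3(BJ)/def2-SVP, on that level's own geometries and harmonic frequencies, each gas ideal at 1 atm, 298.15 K. A free energy of activation holds more than the electronic barrier: the changes in zero-point energy and thermal enthalpy, and the entropy change times minus the temperature. In electronic energy the barrier is 10.1 kcal/mol, in free energy 20.0 kcal/mol: this step's correction comes to +9.9 kcal/mol. The entropy term alone comes to +10.0 kcal/mol: at the saddle point two molecules move as one unit, and free motion has turned into vibration. With 58 of the class's steps counted the median correction is +10.2 kcal/mol; four in five range from +9.7 kcal/mol to +12.4 kcal/mol; the step told here lies inside that range. Expect a further step's barrier in free energy to be its electronic barrier plus 10.2 kcal/mol, with a margin of 2.2 kcal/mol, as in at least four of five counted steps of the class. For this step the sum is 20.3 kcal/mol, the computed barrier 20.0 kcal/mol: a gap of 0.3 kcal/mol, inside the margin.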